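`C[C:7]#[C:9]C.Fc1c(F)c(F)c([S:1][OH:3])c(F)c1F>>C/[CH:7]=[C:9](\C)[S@:1](c1c(F)c(F)c(F)c(F)c1F)=[O:3]`

`C[C:7]#[C:9]C.C1CCC([S:1][OH:3])C1>>C/[CH:7]=[C:9](\C)[S@:1](C1CCCC1)=[O:3]`

Taken from left to right as drawn, the one reaction is a syn addition of a sulfenic acid to an alkyne over five centres, giving the vinyl sulfoxide and so is the other.

The alkyne on the left-hand side is the same molecule in the pentafluorophenyl member and in the cyclopentyl member: its triple bond joins C7 and C9, and each of these two atoms carries one methyl group. Beside it on the left-hand side of each member stands a sulfenic acid, in which S1 is bonded to O3 and O3 to H3. The right-hand side of each member is a single molecule, a vinyl sulfoxide. Two bonds stand there that the left-hand side lacks: C7-H3 and C9-S1. One bond is gone: O3-H3. C7-C9 is drawn triple on the left-hand side and double on the right-hand side. The sulfur-oxygen bond is drawn single on the left-hand side and double on the right-hand side. All of this is the same for both members.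

The one group that is changed is the group on S1. In the pentafluorophenyl member it is a six-membered carbon ring bearing five fluorine atoms; in the cyclopentyl member it is a saturated five-membered carbon ring. On both sides of each reaction this group is bonded through one of its ring carbons directly to S1, an atom whose bonds change. It therefore sits on a reacting atom, and next to O3 and, on the right-hand side, to C9 at a distance of one atom.

Reaction energies are ranked with their signs, the more negative being the lower, and not ranked at 1.0 kcal/mol or less apart; one definition serves both members: right-hand side less left-hand side, taken between the separate, relaxed molecules of the two sides; what is compared throughout is the electronic reaction energy at B3LYP-D3(BJ)/def2-SVP; reactants and products keep their gas-phase structures, and the solvent model is applied to these in a single-point calculation.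

The pentafluorophenyl member has a reaction energy of -19.3 kcal/mol in the gas phase, the cyclopentyl member one of -24.9 kcal/mol: the cyclopentyl member is lower in reaction energy by 5.6 kcal/mol.

The reaction energies in a conductor-like polarizable continuum model of toluene are -19.1 kcal/mol (the pentafluorophenyl member) and -24.4 kcal/mol (the cyclopentyl member); the cyclopentyl member's reaction energy is the lower of the two, by 5.3 kcal/mol.

The difference, the cyclopentyl member's reaction energy less the pentafluorophenyl member's, is itself a reaction energy: that of a formal exchange, the cyclopentyl member's reaction run forwards and the pentafluorophenyl member's run backwards.

Between the gas phase and the conductor-like model of toluene the shifts in reaction energy are +0.2 kcal/mol for the pentafluorophenyl member, +0.5 kcal/mol for the cyclopentyl member; the difference reads -5.6 kcal/mol in the gas phase and -5.3 kcal/mol in the conductor-like model of toluene and so changes by 0.3 kcal/mol.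

For this class the count runs over 217 pairs, which draw on 172 reactions: signs aside, the median is 0.5 kcal/mol for a reaction energy's shift and 0.3 kcal/mol for a difference's change, and 0.5 kcal/mol bounds the change in eight pairs out of ten; of 144 pairs with a lower member in the gas phase, that member is still the lower in the conductor-like model of toluene in 137, the other one in none, and the call is too close in 7; that count includes this pair.

If a further pair from the class is to be judged, carry the difference in the gas phase over unchanged; eight times out of ten the difference in the conductor-like model of toluene lies within 0.5 kcal/mol of that; the ranking is kept in 137 of 144 ranked pairs; the 0.3 kcal/mol of a difference compares with 0.5 kcal/mol for a reaction energy on its own: larger, though not double; agreement between the two settings is counted; the accuracy of the continuum model is a separate matter.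

This pair's own difference changes by 0.3 kcal/mol between the two settings, within the rule's 0.5 kcal/mol; and the cyclopentyl member keeps the lower reaction energy from the gas phase to the conductor-like model of toluene.

How often such an estimate holds was counted on some computed cases of the class; for further cases it may hold less often.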